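`[N-:7]=[N+:4]=[O:1].N#CCOC(=O)[CH:2]=[CH2:8]`

C2 carries the ester group and C8 is a methylene end, as `[N-:7]=[N+:4]=[O:1].N#CCOC(=O)[CH:2]=[CH2:8]>>N#CCOC(=O)[C@@H:2]1[O:1][N:4]=[N:7][CH2:8]1` draws them. The oxygen of that ester bears a cyanomethyl group. As drawn, from left to right, this step is a 1,3-dipolar cycloaddition of nitrous oxide to an alkene.

What does the other molecule offer these two carbons? In `[N-:7]=[N+:4]=[O:1]`, O1 and N7 are the two ends of a chain of three atoms, with N4 in the middle. Neither end carries a substituent; N7 bears the formal negative charge and N4 the formal positive charge.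

Which bonds change? Two bonds form: O1-C2 joins the oxygen end to the carbon with the ester group, and N7-C8 joins the nitrogen end to the methylene end. C2-C8 drops to a single bond, and O1-N4 drops to a single bond.

What is new in the product? `N#CCOC(=O)[C@H:2]1[CH2:8][N:7]=[N:4][O:1]1` has a new ring of five atoms, in which C2 bears O1 and the ester group and C8 bears N7. The formal charges on N4 and N7 are gone.

Counted from the separated molecules: electronic energies, gas phase, geometries from B3LYP-D3(BJ)/def2-SVP throughout. This step's barrier reads 27.8 kcal/mol at B3LYP/def2-SVP and 23.5 kcal/mol at B3LYP-D3(BJ)/def2-SVP, a move by -4.3 kcal/mol. Of its class 284 steps are computed alike: for them that move has a median of -5.6 kcal/mol, and eight of ten lie between -6.5 kcal/mol and -4.7 kcal/mol: this step lies over the upper end of that span. The class's median added to the barrier at B3LYP/def2-SVP estimates the barrier at B3LYP-D3(BJ)/def2-SVP for a next step computed alike, 0.9 kcal/mol being the allowance: in eight of ten cases or more a counted step stayed within the allowance. Left as it stands, this step's 27.8 kcal/mol at B3LYP/def2-SVP lies 4.3 kcal/mol from its barrier at B3LYP-D3(BJ)/def2-SVP; the median puts the sum at 22.2 kcal/mol, a distance of 1.3 kcal/mol: outside the allowance. The 284 steps counted include this step.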